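How far, and which way, is the barrier of this step corrected, and what margin do I keep on a further step of its class?

The ring of atoms in which the bonds change is the place to begin, and you can find it in the reaction as drawn: `[H]/[N:2]=[CH:8]\NC.C[C:9]1([NH2:5])C[CH2:1]1>>[H]/[N:5]=[C:9](\C)C[CH2:1][CH:8](NC)[NH2:2]`. At the saddle point C1, C8, N2, H5, N5 and C9 make up a ring of six atoms. The bonds that change in this step: a carbon-carbon bond forms, a hydrogen-nitrogen bond forms, a carbon-carbon bond breaks, a hydrogen-nitrogen bond breaks, a carbon-nitrogen single bond becomes a double bond and a carbon-nitrogen double bond becomes a single bond; the members of its class, steps that start from two molecules, drawn from a public data set and recomputed here, share this pattern. The class takes in which changing bonds share an atom and leaves out all else in a structure; in size the members go up to 10 non-hydrogen atoms.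

Take the two molecules in turn. In the amidine `[H]/[N:2]=[CH:8]\NC`, C8 bears one hydrogen, a methylamino group and the double bond to N2, and N2 bears one hydrogen. The cyclopropane `C[C:9]1([NH2:5])C[CH2:1]1` has three ring carbons: C9 bears a methyl group and the amino nitrogen N5, which holds H5 and a second hydrogen, and C1 is a ring methylene bonded to C9.

C1-C8 forms and joins the two molecules. C9-C1 breaks, and the three-membered ring opens. N5-H5 breaks and H5-N2 forms, so H5 ends on N2. C9-N5 rises to a double bond and C8-N2 drops to a single bond. The product `[H]/[N:5]=[C:9](\C)C[CH2:1][CH:8](NC)[NH2:2]` is an open chain with a new imine at C9, where N5 bears one hydrogen. C8 now bears the amino group of N2, the methylamino group and one hydrogen, and C1 is a methylene in the chain.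

In this class two molecules meet at the saddle point; its barriers here are measured from the separated molecules, at B3LYP-D3(BJ)/def2-SVP, on that level's own geometries and harmonic frequencies, each gas ideal at 1 atm, 298.15 K. To reach a free energy of activation the electronic barrier is corrected for zero-point energy, for thermal enthalpy and, through minus the temperature times its change, for entropy. This step's barrier: 41.4 kcal/mol in electronic energy, 51.0 kcal/mol in free energy; the correction is +9.6 kcal/mol. The entropy term alone comes to +12.3 kcal/mol: at the saddle point two molecules move as one unit, and free motion has turned into vibration. In the 91 steps counted for this class the median correction is +10.5 kcal/mol, four in five from +8.4 kcal/mol to +11.7 kcal/mol; this step's correction lies inside that range. To estimate a further step of this class, add 10.5 kcal/mol to its electronic barrier and expect to be within 2.1 kcal/mol, as for at least four in five counted steps. Checked on this step itself: 51.9 kcal/mol from the rule, 51.0 kcal/mol from the calculation, a distance of 0.9 kcal/mol, inside the margin. This step's electronic barrier is better taken from ωB97M-V/def2-TZVP, which on the same geometries gives 52.2 kcal/mol.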